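A full answer starts at the metal, with the groups around it in this step: `[Rh+2:3]<-1<-2<-3<-4(<-[cH]5[cH]4[cH]3[cH]2[cH-]15)([O:6]C(C)=[O:1])<-[n:2]1c(ccc2c1ccc(c2)OCCO)-c1[cH:4]n(nn1)-c1ccc(O)cc1>>[Rh+2:3]1<-2<-3<-4<-5(<-[cH]6[cH]2[cH]5[cH]4[cH-]63)(<-[n:2]2c(-c3nnn([c:4]13)-c1ccc(cc1)O)ccc1cc(OCCO)ccc21)<-[O:6]=C([OH:1])C`. The ligands of Rh3 at the start include cyclopentadienyl and acetate, and N2 of a quinoline sits on Rh3 too. An arrow shows a ligand atom that lends electrons to the metal, and neighbouring carbons with arrows are held side-on as one unit. Both energies and geometries were produced by the neural network potential OrbMol v2. The acetate sits on Rh3 through O6 and its O1 stands free, while the quinoline carries a triazole at the carbon beside N2, with C4 as the triazole carbon bearing H4. At the start C4 touches Rh3, a contact that is not drawn. The system carries a single positive charge overall, and no counterion was included. By the drawing, Rh3-C4 and H4-O1 form, and C4-H4 breaks. What happens here is a carbon-hydrogen cleavage at rhodium in which a bound carboxylate takes the hydrogen.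

The forecaster worked blind, with a note on the starting form, the drawing and the kind of step, and no number. It judged the metal a cationic half-sandwich rhodium whose unsubstituted ring left it electrophilic and open, and it reasoned that N2 already pressed the C4-H4 bond against the metal, with O1 free and basic, so that no chelate had to open on the way up. It took the triazole hydrogen to be unusually acidic, sitting beside ring nitrogens and further drained by the aryl group, and it took the acetate in a gas-phase cation to be a strong internal base, which led it to a modest barrier. It pictured a concerted, cyclic saddle point, early to central, with the bond from Rh3 to C4 nearly formed and the proton roughly shared with O1. It judged the end moderately downhill, as the strong bond from rhodium to the electron-poor azolyl carbon paid the way while acetic acid stayed on the metal through O6.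

The calculation comes next. OrbMol v2 was fitted to ωB97M-V/def2-TZVPD; a small network taught at this level on like steps corrected the electronic energies. The barrier starts from the form with one free carboxylate arm, not from the chelate. The scale is gas-phase electronic energy, from the first minimum. The step takes a climb of 8.1 kcal/mol to the saddle point. The path was followed from a single starting conformer. The forecast of 11.0 kcal/mol for the barrier came out 2.9 kcal/mol too high. Electronic energies include no zero-point energy, while a hydrogen moves in this step. The end lies 8.5 kcal/mol below the start, and the product form faces an activation barrier of 16.6 kcal/mol for the way back. For the end minus the start the guess was -6.0 kcal/mol, 2.5 kcal/mol too high.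

The geometry completes the answer, starting at the reacting atoms. Rh3-C4 is 2.52 Å in the reactant form, 2.19 Å in the transition structure and 2.01 Å in the product form. On Rh3-C4 in the transition structure the forecaster said 2.17 Å, which is 0.02 Å too short. C4-H4 moves from 1.08 Å in the reactant form to 1.31 Å at the saddle. The guess for C4-H4 at the saddle point, 1.32 Å, proved 0.01 Å too long. H4-O1 passes from 1.31 Å at the transition state to 0.98 Å in the product form. At the saddle point the angle C4-H4-O1 comes to 174°. In the reactant form Rh3-N2 is 2.09 Å, at the transition state 2.11 Å, in the product form 2.13 Å. Rh3-O6 passes from 2.03 Å in the reactant form to 2.07 Å in the transition state and to 2.14 Å in the product form. At the transition state the angle N2-Rh3-C4 is 79°, in the product form 78°.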